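`C1CC[CH:8]=[C:2]([CH:9]=[CH2:6])C1.c1ccc([CH:4]=[S:7])cc1`

The bonds of this step change in a ring of six reacting atoms at the saddle point, C6, C9, C2, C8, S7 and C4, in the reaction `C1CC[CH:8]=[C:2]([CH:9]=[CH2:6])C1.c1ccc([CH:4]=[S:7])cc1>>c1ccc([C@@H:4]2[CH2:6][CH:9]=[C:2]3CCCC[C@@H:8]3[S:7]2)cc1`. As drawn, from left to right, this step is a hetero-Diels-Alder reaction of a diene with a thiocarbonyl compound. The diene is `[CH2:6]=[CH:9][C:2]1=[CH:8]CCCC1`, a cyclohexene ring with a vinyl group on one of its two alkene carbons. Its four carbons run in the sequence C8, C2, C9, C6. C8 is a ring carbon with one hydrogen and a ring methylene group as its neighbours beyond C2. C2 is the ring carbon that bears the vinyl group; it has no hydrogen, and a second ring methylene group stands on it. C9 carries one hydrogen, and C6 is the methylene end of the vinyl group. The partner is `[S:7]=[CH:4]c1ccccc1`, a thiocarbonyl compound whose carbon C4 bears one hydrogen and a phenyl group, and whose sulfur S7 has no further substituent. Two bonds form: C6-C4 joins one end of the diene to the thiocarbonyl carbon, and C8-S7 joins the other end to sulfur. C4-S7 drops to a single bond. C6-C9 and C2-C8 each drop to a single bond, and C9-C2 rises to a double bond. The transition state is endo, with phenyl as the reference group. The product `[CH:9]1=[C:2]2CCCC[C@@H:8]2[S:7][C@H:4](c2ccccc2)[CH2:6]1` holds a new six-membered ring of five carbons and one sulfur, fused to the carbocycle at C2 and C8. C4 now bears sulfur, C6, hydrogen and phenyl, C8 bears sulfur as its new substituent, and both are stereocentres as drawn. The two barriers are taken from the separated molecules; one level serves throughout, B3LYP-D3(BJ)/def2-SVP, for geometries and harmonic frequencies too; free energies are for ideal gases at 1 atm each, 298.15 K; in this class two molecules meet at the saddle point. Zero-point energy, thermal enthalpy and entropy all change on the way up; the first two changes, and minus the temperature times the third, make the electronic barrier a free energy of activation. This step's barrier: 2.1 kcal/mol in electronic energy, 16.6 kcal/mol in free energy; the correction is +14.5 kcal/mol. Two molecules become one unit at the saddle point, so free motion turns into vibration: the entropy term alone comes to +13.8 kcal/mol. Among 148 steps of this class the correction runs from +13.8 kcal/mol to +15.8 kcal/mol in four cases of five, with +14.7 kcal/mol as its median; the step told here lies inside that range. Add 14.7 kcal/mol to a further step's electronic barrier to estimate its barrier in free energy; of the class's counted steps at least four in five lay within the margin, 1.1 kcal/mol. For this step the sum is 16.8 kcal/mol, the computed barrier 16.6 kcal/mol: a gap of 0.2 kcal/mol, inside the margin.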